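Let us start with what is drawn. The amino member is `C[O:3]/[C:8](C)=[C:4](/N)[C:9]#N`, and the hydroxy member is `C[O:3]/[C:8](C)=[C:4](/O)[C:9]#N`. In both, C8 carries a methyl group and the methoxy oxygen O3, and C4 carries the cyano carbon C9 and the group that we vary. That group sits directly on C4, an atom that gives up a bond. The reacting atoms O3, C8, C4 and C9 make a ring of four. O3-C9 forms, C4-C9 breaks and C8-O3 breaks, and we end with `COC#N` and an alkyne, `CC#CN` or `CC#CO`.

What would one expect from the structures alone? The forecaster reasoned that C8 would become short of electrons as O3 leaves. It argued that a lone pair on C4 should feed the growing triple bond and should ease the cleavage at C4. The forecaster judged nitrogen the stronger lone-pair donor, so the amino group should stabilise the transition state further. It thought that the amino reactant might sit steadier through conjugation with the cyano group (a mistake, as the amino and cyano groups are both on C4 and so are only cross-conjugated), but that this would be only partly given up. The forecaster concluded that the amino barrier should come out below the hydroxy one by a moderate margin.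

Now we need energies, and our convention is this: energies are given in electronic energy at ωB97M-V/def2-TZVP//B3LYP-D3(BJ)/def2-SVP in the gas phase, unless something else is named, and a barrier is counted from the minimum at the reactant end of the path. The calculation gives the effect of the change directly: the barrier in electronic energy above the minimum at the reactant end of the path at ωB97M-V/def2-TZVP//B3LYP-D3(BJ)/def2-SVP in the gas phase of the hydroxy member lies 1.5 kcal/mol above that of the amino member.

Next we look at each transition state, and for that by bond order is meant the Wiberg bond order in the IAO basis, at B3LYP-D3(BJ)/def2-SVP. The varied group stands on C4. We ask about C4-C9 against the other two bonds that form or break in the ring. The calculation finds that at the transition state of the amino member, O3-C9 is further along than C4-C9, and that at the transition state of the amino member, C4-C9 is less advanced than C8-O3. For the other member, O3-C9 is further along than C4-C9 at the transition state of the hydroxy member, and at the transition state of the hydroxy member, C8-O3 is further along than C4-C9. Side by side, the two members are about the same in the mean share of their change in bond order that the three forming and breaking bonds have made, the share of its change in bond order that O3-C9 has made, the share of its change in bond order that C4-C9 has made, the share of its change in bond order that C8-O3 has made and the synchronicity, all at the transition state. As for the place on the path, the transition state is central in both members.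

Where does the step end? The calculation says that the reaction energy in electronic energy between the minima at the two ends of the path at ωB97M-V/def2-TZVP//B3LYP-D3(BJ)/def2-SVP in the gas phase for the amino member, 40.3 kcal/mol, is lower than that for the hydroxy member, 43.2 kcal/mol.

On the order of the two barriers: the blind forecast that the amino member would have the lower barrier holds: the barrier in electronic energy above the minimum at the reactant end of the path at ωB97M-V/def2-TZVP//B3LYP-D3(BJ)/def2-SVP in the gas phase for the hydroxy member, 86.0 kcal/mol, is higher than that for the amino member, 84.5 kcal/mol. On the size of the gap: the blind forecast of 3.0 kcal/mol for the gap by which the amino member would lie below the other, both barriers taken in electronic energy above the minimum at the reactant end of the path at ωB97M-V/def2-TZVP//B3LYP-D3(BJ)/def2-SVP in the gas phase, came out 1.5 kcal/mol too large, which counts as a hit.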